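`COc1ccc(-c2cc[c:10]3c(c2)[c:5]([C:2](=[O:8])[O-:3])[n:6][o:4]3)cc1`

A: Two bonds have to be broken, C2-C5 and N6-O4, and none has to be made. Here is the step: `COc1ccc(-c2cc[c:10]3c(c2)[c:5]([C:2](=[O:8])[O-:3])[n:6][o:4]3)cc1>>COc1ccc(-c2cc[c:10]([O-:4])c([C:5]#[N:6])c2)cc1.[C:2](=[O:8])=[O:3]`.

B: Where do those bonds sit in the reactant, `COc1ccc(-c2ccc3onc(C(=O)[O-])c3c2)cc1`?

A: The reactant holds a five-membered ring fused to a six-membered one. The heterocycle holds C5, N6, O4 and C10. C5 is bonded to N6 and carries C2, the carbon of the carboxylate group, with O3 and O8 on it; O3 bears the negative charge as drawn. N6 is bonded to O4, and O4 to C10. A methoxyphenyl group stands on the six-membered ring.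

B: So the carboxylate carbon C2 is joined to the ring system through C5 alone?

A: Yes. C2-C5 is its one link to the ring system, and breaking it frees carbon dioxide.

B: And breaking N6-O4 opens the heterocycle?

A: It does. N6 stays on C5, and O4 stays on C10.

B: What stands on the other side of the arrow?

A: There stand `COc1ccc(-c2cc[c:10]([O-:4])c([C:5]#[N:6])c2)cc1` and `[O:8]=[C:2]=[O:3]`. C5 and N6 make up the cyano group, O4 bears the negative charge on C10, and C2 stands with O3 and O8 in carbon dioxide. O3-C2 rises to a double bond, and C5-N6 rises to a triple bond.

A: The step drawn here, read from left to right, is a Kemp decarboxylation, in which a 1,2-benzisoxazole-3-carboxylate loses carbon dioxide as the N-O bond breaks, drawn as one step.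

B: What conventions do the numbers carry?

A: For energies, unless something else is named, barriers are counted from the minimum at the reactant end of the path and given in electronic energy, in a conductor-like polarizable continuum model of acetonitrile, at B3LYP-D3(BJ)/ma-def2-SVP (with p functions on hydrogen); the geometries were optimised in that medium too. For bonds, by bond order is meant the Wiberg bond order in the IAO basis, by charge the IAO charge.

B: Where do C2-C5 and N6-O4 stand near the opening of the stretch?

A: At 3% of the stretch of the path in which the bonds change, the electronic energy at B3LYP-D3(BJ)/ma-def2-SVP (with p functions on hydrogen) in a conductor-like polarizable continuum model of acetonitrile is 4.2 kcal/mol above the minimum at the reactant end of the path, with C2-C5 at 1.56 Å (bond order 0.87), N6-O4 at 1.48 Å (0.97).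

B: Do those two bonds change together or one after the other?

A: Along the path N6-O4 changes before C2-C5. N6-O4 has made half of its change by 43% of the stretch of the path in which the bonds change; C2-C5 has made half of its change by 59% of that stretch. The path has a single stage.

B: Where does the transition state lie, and how high is it?

A: The transition state is reached at 56% of the stretch of the path in which the bonds change. The climb there comes to a barrier of 20.6 kcal/mol at B3LYP-D3(BJ)/ma-def2-SVP (with p functions on hydrogen) in a conductor-like polarizable continuum model of acetonitrile, in electronic energy, above the minimum at the reactant end of the path. Alongside it stands a barrier of 28.5 kcal/mol at ωB97M-V/def2-TZVP//B3LYP-D3(BJ)/ma-def2-SVP (with p functions on hydrogen) in a conductor-like polarizable continuum model of acetonitrile, in electronic energy, above the minimum at the reactant end of the path.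

B: Is that an early, central or late position?

A: At the transition state the two breaking bonds stand, on average, at 56% of their change in bond order; under 40% counts as early and over 60% as late, so it is central; the per cent of the stretch measures something else, the place on the way.

B: Take C2-C5 and N6-O4 again: where do they stand at the next point of the path?

A: At 76% of the stretch of the path in which the bonds change, the electronic energy at B3LYP-D3(BJ)/ma-def2-SVP (with p functions on hydrogen) in a conductor-like polarizable continuum model of acetonitrile is 16.3 kcal/mol above the minimum at the reactant end of the path, with C2-C5 at 2.02 Å (bond order 0.24), N6-O4 at 2.31 Å (0.14). At 76% of that stretch the path is not yet at its end: the energy there lies 41.0 kcal/mol above the minimum at the product end of the path. In the calculation the step has a -24.7 kcal/mol reaction energy at B3LYP-D3(BJ)/ma-def2-SVP (with p functions on hydrogen) in a conductor-like polarizable continuum model of acetonitrile, in electronic energy, between the minima at the two ends of the path.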